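`CO[C:5]([O:9][C@H:8](c1ccc(O)cc1)[CH:7]=[CH2:6])=[CH2:2]`

The bond C2-C6 has to form and the bond O9-C8 has to break on the way through `CO[C:5]([O:9][C@H:8](c1ccc(O)cc1)[CH:7]=[CH2:6])=[CH2:2]>>CO[C:5](=[O:9])[CH2:2][CH2:6]/[CH:7]=[CH:8]\c1ccc(O)cc1`. The step drawn here, read from left to right, is a Claisen-type [3,3]-sigmatropic rearrangement of an allyl vinyl or allyl aryl ether, sulfide or amine.

The neighbouring bonds change as well. C5-O9 rises to a double bond, and C2-C5 drops to a single bond. C8-C7 rises to a double bond, and C7-C6 drops to a single bond. C8 carries the hydroxyphenyl ring and C5 carries the methoxy group. On the product side, C5 is the carbonyl carbon of a methyl ester, and C2 and C6 are neighbouring methylene carbons. At the transition state the reacting atoms form a ring of six atoms, a chair, with C2, C5, O9, C8, C7 and C6 as its members. What is open is the height of this step, the kind of energy in which that height is quoted, and the point from which it is counted.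

How high is the saddle point? Unless something else is named, an energy here is an electronic energy at ωB97M-V/def2-TZVP on geometries from B3LYP-D3(BJ)/def2-SVP in the gas phase, and a barrier is counted from the reactant at its lowest located minimum. The calculation gives the step a barrier of 26.1 kcal/mol in electronic energy above the reactant at its lowest located minimum at ωB97M-V/def2-TZVP//B3LYP-D3(BJ)/def2-SVP in the gas phase.

Does that figure stay put when the kind of energy changes? The way to find out starts from the bare electronic energy and goes on one term at a time. Zero-point energy is the vibrational energy that a molecule keeps even in its vibrational ground state. With it, the step has a barrier of 24.9 kcal/mol in electronic energy with zero-point energy above the reactant at its lowest located minimum at ωB97M-V/def2-TZVP//B3LYP-D3(BJ)/def2-SVP in the gas phase.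

What does enthalpy make of the saddle point? The step shows a barrier of 24.7 kcal/mol in enthalpy above the reactant at its lowest located minimum at ωB97M-V/def2-TZVP//B3LYP-D3(BJ)/def2-SVP in the gas phase.

And free energy, with its harmonic modes? Here the step comes out at a barrier of 25.7 kcal/mol in free energy (harmonic, 1 atm) above the reactant at its lowest located minimum at ωB97M-V/def2-TZVP//B3LYP-D3(BJ)/def2-SVP in the gas phase. Going from electronic energy to free energy (harmonic, 1 atm) at B3LYP-D3(BJ)/def2-SVP in the gas phase moves the barrier, counted from the reactant at its lowest located minimum, by 0.4 kcal/mol, which counts as about the same.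

Does the treatment of the low modes touch that figure? Computed after Grimme, the step has a barrier of 25.4 kcal/mol in free energy (low modes after Grimme, 1 atm) above the reactant at its lowest located minimum at ωB97M-V/def2-TZVP//B3LYP-D3(BJ)/def2-SVP in the gas phase.

Which standard state is meant? Moving the harmonic free energy to the other standard state brings a barrier of 25.7 kcal/mol in free energy (harmonic, 1 M) above the reactant at its lowest located minimum at ωB97M-V/def2-TZVP//B3LYP-D3(BJ)/def2-SVP in the gas phase. The Grimme treatment on that state brings a barrier of 25.4 kcal/mol in free energy (low modes after Grimme, 1 M) above the reactant at its lowest located minimum at ωB97M-V/def2-TZVP//B3LYP-D3(BJ)/def2-SVP in the gas phase.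

From where is all this counted? Each barrier so far starts from the zero named above. The path itself begins at a minimum of its own, at the reactant end. A count from that point gives a barrier of 16.8 kcal/mol in electronic energy above the minimum at the reactant end of the path at ωB97M-V/def2-TZVP//B3LYP-D3(BJ)/def2-SVP in the gas phase.

Where does the step lead? It ends at `CO[C:5](=[O:9])[CH2:2][CH2:6]/[CH:7]=[CH:8]\c1ccc(O)cc1`, where C7 and C8 share the double bond and O9 is the carbonyl oxygen. The step has a -45.1 kcal/mol reaction energy in electronic energy between the minima at the two ends of the path at ωB97M-V/def2-TZVP//B3LYP-D3(BJ)/def2-SVP in the gas phase. The step also shows a -45.8 kcal/mol reaction energy in electronic energy between the minima at the two ends of the path at B3LYP-D3(BJ)/def2-SVP in the gas phase.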